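How high is the barrier of the step `c1cc([C:4]2=[CH:3][CH2:6]O[CH2:8]2)co1>>c1cc(-[c:4]2[cH:3][cH:6]o[cH:8]2)co1.[H][H]` at each of four levels, when the geometries all come from a single optimisation level?

The reacting ring of the reactant is five-membered and runs through C4, C3, C6, the ring oxygen and C8. C4 and C3 are joined by the one double bond drawn in this ring. A furyl group sits on C4, directly on the alkene carbon next to C8. C6 and C8 are the two saturated ring carbons, and the ring oxygen stands between them. C6 carries H6, and C8 carries H8. Each of these carbons holds a second hydrogen, which stays on it. Reading across the arrow, the C6-H6 bond and the H8-C8 bond break, and H8-H6 forms. C8-C4 and C3-C6 rise to double bonds, and C4-C3 drops to a single bond. The product `c1cc(-c2ccoc2)co1` has two furan rings joined by one carbon-carbon bond, and it leaves beside `[H][H]`.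

As drawn, from left to right, this step is a loss of dihydrogen from a five-membered ring (a 1,4-elimination across the ring).

The saddle point and the minima on both sides were optimised at B3LYP-D3(BJ)/def2-SVP, and every other level is a single point on those geometries. What barrier does each level give for this one saddle point, and what shift separates each single point from the level of the optimisation?

The level is B3LYP-D3(BJ)/def2-SVP in the gas phase and the energies are given in electronic energy, unless something else is named; a barrier is counted from the reactant at its lowest located minimum. The optimisation level itself gives a barrier of 52.4 kcal/mol in electronic energy above the reactant at its lowest located minimum at B3LYP-D3(BJ)/def2-SVP in the gas phase. The first single point brings a barrier of 56.9 kcal/mol in electronic energy above the reactant at its lowest located minimum at B3LYP/6-31G(d)//B3LYP-D3(BJ)/def2-SVP in the gas phase. Next comes a barrier of 55.8 kcal/mol in electronic energy above the reactant at its lowest located minimum at B3LYP-D3(BJ)/6-31G(d)//B3LYP-D3(BJ)/def2-SVP in the gas phase. The third single point keeps the basis set of the optimisation and uses another functional, and the calculation arrives at a barrier of 55.4 kcal/mol in electronic energy above the reactant at its lowest located minimum at ωB97X-D/def2-SVP//B3LYP-D3(BJ)/def2-SVP in the gas phase.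

Now the two ends of the step, with `C1=C(c2ccoc2)COC1` on one side and the two product molecules on the other. The optimisation level gives a reaction energy of 14.4 kcal/mol in electronic energy between the separate, relaxed molecules of the two sides at B3LYP-D3(BJ)/def2-SVP in the gas phase. The first single point brings a reaction energy of 14.6 kcal/mol in electronic energy between the separate, relaxed molecules of the two sides at B3LYP/6-31G(d)//B3LYP-D3(BJ)/def2-SVP in the gas phase. Next comes a reaction energy of 16.2 kcal/mol in electronic energy between the separate, relaxed molecules of the two sides at B3LYP-D3(BJ)/6-31G(d)//B3LYP-D3(BJ)/def2-SVP in the gas phase. The third single point ends the series with a reaction energy of 16.9 kcal/mol in electronic energy between the separate, relaxed molecules of the two sides at ωB97X-D/def2-SVP//B3LYP-D3(BJ)/def2-SVP in the gas phase.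

There remain the shifts of the barrier, taken in the same order of levels. For the first single point, going from B3LYP-D3(BJ)/def2-SVP to B3LYP/6-31G(d)//B3LYP-D3(BJ)/def2-SVP, in electronic energy in the gas phase, raises the barrier, counted from the reactant at its lowest located minimum, by 4.5 kcal/mol. For the second, going from B3LYP-D3(BJ)/def2-SVP to B3LYP-D3(BJ)/6-31G(d)//B3LYP-D3(BJ)/def2-SVP, in electronic energy in the gas phase, raises the barrier, counted from the reactant at its lowest located minimum, by 3.4 kcal/mol. For the third, going from B3LYP-D3(BJ)/def2-SVP to ωB97X-D/def2-SVP//B3LYP-D3(BJ)/def2-SVP, in electronic energy in the gas phase, raises the barrier, counted from the reactant at its lowest located minimum, by 3.0 kcal/mol.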